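Two bonds have to break in `CO[C@H]1[C@H]([N+](=O)[O-])[C@@H:3]2[CH:1]=[CH:2][C@H:4]1[N:5]=[N:8]2>>CO[C@H]1[C@H]([N+](=O)[O-])[CH:3]=[CH:1][CH:2]=[CH:4]1.[N:5]#[N:8]`: C4-N5 and N8-C3. Every other change is one of bond order between atoms that are already joined. The reactant is a bridged bicycle with C3 and C4 as its bridgeheads. Three bridges of two atoms each join them: C1 and C2, N5 and N8, and the two saturated carbons that carry the methoxy group and the nitro group. The methoxy-bearing carbon stands on C4 and the nitro-bearing carbon on C3. As drawn, C3, C1, C2, C4, N5 and N8 make a six-membered ring. On the product side, N5-N8 rises to a triple bond and leaves as a separate molecule. C3-C1 and C4-C2 each rise to a double bond, and C1-C2 drops to a single bond. The carbon ring that remains has six members and still carries both substituents.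

The step drawn here, read from left to right, is a retro-Diels-Alder loss of dinitrogen from the bridged adduct of an azine and an alkene or allene.

The saddle point and the minima on both sides were optimised at B3LYP-D3(BJ)/def2-SVP, and every other level below is a single point on those structures. Two questions are open. How high does the saddle point stand above the reactant, and what energy lies between the two sides of the step? And how far do these numbers differ from one level to the next?

Energies are given in electronic energy at B3LYP-D3(BJ)/def2-SVP in the gas phase and a barrier is counted from the reactant at its lowest located minimum, unless something else is named. For the loss of dinitrogen from this bicycle, the calculation finds a barrier that comes to 5.1 kcal/mol in electronic energy above the reactant at its lowest located minimum at B3LYP-D3(BJ)/def2-SVP in the gas phase. The energy balance of the step is a -36.0 kcal/mol reaction energy in electronic energy between the separate, relaxed molecules of the two sides at B3LYP-D3(BJ)/def2-SVP in the gas phase.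

The first single point keeps the functional of the optimisation and changes the basis set. The step now has a barrier that comes to 3.8 kcal/mol in electronic energy above the reactant at its lowest located minimum at B3LYP-D3(BJ)/def2-TZVP//B3LYP-D3(BJ)/def2-SVP in the gas phase. Set against B3LYP-D3(BJ)/def2-SVP, B3LYP-D3(BJ)/def2-TZVP//B3LYP-D3(BJ)/def2-SVP lowers the barrier, counted from the reactant at its lowest located minimum, by 1.3 kcal/mol; both barriers are in electronic energy in the gas phase. Its energy balance comes out as a -42.0 kcal/mol reaction energy in electronic energy between the separate, relaxed molecules of the two sides at B3LYP-D3(BJ)/def2-TZVP//B3LYP-D3(BJ)/def2-SVP in the gas phase.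

The next single point keeps that basis set and changes the functional. Here the calculation arrives at a barrier that comes to 7.0 kcal/mol in electronic energy above the reactant at its lowest located minimum at M06-2X/def2-TZVP//B3LYP-D3(BJ)/def2-SVP in the gas phase. Set against B3LYP-D3(BJ)/def2-SVP, M06-2X/def2-TZVP//B3LYP-D3(BJ)/def2-SVP raises the barrier, counted from the reactant at its lowest located minimum, by 1.9 kcal/mol; both barriers are in electronic energy in the gas phase. For the two sides of the step, this single point has a -41.3 kcal/mol reaction energy in electronic energy between the separate, relaxed molecules of the two sides at M06-2X/def2-TZVP//B3LYP-D3(BJ)/def2-SVP in the gas phase.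

The last single point changes both the functional and the basis set. The saddle point then stands at a barrier that comes to 8.7 kcal/mol in electronic energy above the reactant at its lowest located minimum at ωB97X-D/6-311+G(d,p)//B3LYP-D3(BJ)/def2-SVP in the gas phase. Set against B3LYP-D3(BJ)/def2-SVP, ωB97X-D/6-311+G(d,p)//B3LYP-D3(BJ)/def2-SVP raises the barrier, counted from the reactant at its lowest located minimum, by 3.6 kcal/mol; both barriers are in electronic energy in the gas phase. The balance of the step closes with a -38.2 kcal/mol reaction energy in electronic energy between the separate, relaxed molecules of the two sides at ωB97X-D/6-311+G(d,p)//B3LYP-D3(BJ)/def2-SVP in the gas phase.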